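`C[SiH2:9][CH2:6]/[CH:4]=[CH:3]/c1ccc(F)cc1>>C[SiH2:9][C@H:3](c1ccc(F)cc1)[CH:4]=[CH2:6]`

`C[Si](C)(C)O/[CH:3]=[CH:4]/[CH2:6][SiH2:9]C>>C[Si](C)(C)O[C@@H:3]([SiH2:9]C)[CH:4]=[CH2:6]`

The two reactions shown share their class: either one, taken from left to right as drawn, is a 1,3-silyl shift of an allylsilane.

The two structures differ in one group on C3: a 4-fluorophenyl ring in the 4-fluorophenyl member, a trimethylsiloxy group in the trimethylsiloxy member. On the left-hand side of each reaction stands an allylsilane: a methylsilyl group, with Si9 as its silicon, is bonded to the methylene carbon C6, C6 is bonded to C4, and a double bond joins C4 and C3. On the right-hand side stands the isomer in which Si9 is bonded to C3, and C6 is the terminal methylene carbon of a vinyl group on C3. The right-hand side has the Si9-C3 bond, which the left-hand side lacks, and the Si9-C6 bond is gone. In both reactions C6-C4 rises to a double bond and C4-C3 drops to a single bond. The changed group stands on C3 on both sides, directly on an atom whose bonds change. In the 4-fluorophenyl member a ring carbon is bonded to C3, and the fluorine stands further off, para to that ring carbon. In the trimethylsiloxy member an oxygen is bonded to C3, and the silicon of the trimethylsilyl unit stands further off, on that oxygen.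

The four reaction energies are electronic energies, computed at B3LYP-D3(BJ)/def2-SVP; for both members the reaction energy is taken between the reactant and the product, each at its lowest located minimum, right-hand side less left-hand side; two reaction energies within 1.0 kcal/mol of each other are too close to call; otherwise the more negative one is named as the lower; structures are not part of the comparison: reactants and products are the gas-phase ones in both media. The 4-fluorophenyl member has a reaction energy of 6.2 kcal/mol in the gas phase, the trimethylsiloxy member one of 7.7 kcal/mol: the 4-fluorophenyl member is lower in reaction energy by 1.5 kcal/mol. The reaction energies in a conductor-like polarizable continuum model of acetonitrile are 6.1 kcal/mol (the 4-fluorophenyl member) and 8.1 kcal/mol (the trimethylsiloxy member): a difference of 2.0 kcal/mol, and the 4-fluorophenyl member lies lower. The trimethylsiloxy member's reaction energy less the 4-fluorophenyl member's equals the energy of an exchange on paper, in which the trimethylsiloxy member's reaction runs forwards and the 4-fluorophenyl member's backwards. The step from the gas phase to the conductor-like model of acetonitrile changes the reaction energy of the 4-fluorophenyl member by -0.1 kcal/mol and that of the trimethylsiloxy member by +0.4 kcal/mol; with its sign, the difference is +1.5 kcal/mol before and +2.0 kcal/mol after the change, 0.5 kcal/mol apart. From 183 reactions of this class 241 pairs were formed and counted: by size, reaction energies shift by 0.1 kcal/mol in the median and differences change by 0.2 kcal/mol; eight in ten differences change by no more than 0.5 kcal/mol; for the 133 pairs that can be ranked in the gas phase, the ranking in the conductor-like model of acetonitrile is the same in 122, reversed in none and too close to call in 11; this pair was itself counted. In the case of one more pair from this class, estimate the difference in the conductor-like model of acetonitrile by the one in the gas phase; eight times out of ten the two lie within 0.5 kcal/mol; in 122 of the 133 ranked pairs the lower member stays the same; single reaction energies are shifted no more than differences in this class: 0.1 kcal/mol against 0.2 kcal/mol in the median; the 0.5 kcal/mol reflects how the differences scatter, not how accurate the continuum model is. For this pair the rule is off by 0.5 kcal/mol, a miss within the 0.5 kcal/mol that covers eight pairs in ten; in the gas phase as in the conductor-like model of acetonitrile, the lower reaction energy belongs to the 4-fluorophenyl member.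

How often such an estimate holds was counted on some computed cases of the class; for further cases it may hold less often.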